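Student: What happens at the transition state when the methoxymethyl group of `COCC#N` moves from the carbon end of the cyano group to the nitrogen end, and how high is the climb?

Let me take you through it the way somebody would who has only the two drawings. The forecaster pictured the methoxymethyl carbon sliding across the cyano group through a bridged triangle. That much can be read off the structures. In `CO[CH2:5][C:9]#[N:7]` the methylene carbon C5 carries a methoxy group on one side and the cyano carbon C9 on the other. In `CO[CH2:5][N+:7]#[C-:9]` the same C5 is attached to N7, nitrogen bears a formal positive charge and C9 a formal negative one. The bond C5-C9 breaks and the bond C5-N7 forms, and the three atoms C5, C9 and N7 make up a ring of three at the saddle point.

From there the forecaster reasoned toward the barrier. It reasoned that the starting nitrile should be the more stable partner, so that the climb would have to pay for the bridged arrangement and for the energy difference between the two ends as well. The forecaster thought that the migrating carbon would carry positive charge in the triangle and the cyano fragment negative charge. It reasoned that the lone pairs of the methoxy oxygen should steady that positive charge, so that the barrier would come down somewhat from what a plain alkyl group would face.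

The same thought guided the geometry. The forecaster argued that the cationic character should stretch both partial bonds beyond what a tight three-membered ring would show. It expected the forming bond to be the shorter of the two, since the saddle point should be displaced toward the higher-lying product. The forecaster concluded that the transition state would be late.

Now to what the calculation gives, geometry first. The starting point has C5-C9 at 1.48 Å at the reactant end of the path, and the rearranged molecule has C5-N7 at 1.43 Å at the product end of the path. Between them the saddle point shows lengths of 2.04 Å for C5-N7 and 1.95 Å for C5-C9 at the transition state, and the motion across it is marked by a single imaginary frequency of 437i cm-1. The guess that the forming bond would be the shorter of the two does not hold. As for the course of the path, the path has a single stage.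

To ask how far each bond has come we need a convention: by bond order is meant the Wiberg bond order in the IAO basis, by charge the IAO charge, at B3LYP-D3(BJ)/def2-SVP. With that in hand, the calculation gives a C5-N7 bond order of 0.33 at the transition state and a C5-C9 bond order of 0.44. On the average of the two, the two forming and breaking bonds have made 45% of their change in bond order on average. The charges speak to the picture of a polarised triangle. The calculation puts C5 with a charge of -0.06 e at the reactant end of the path and then C5 with a charge of 0.07 e at the transition state. For the cyano carbon it gives C9 with a charge of 0.10 e at the reactant end of the path and then C9 with a charge of -0.14 e at the transition state.

Then the energies, and again a convention comes ahead of them: barriers are counted from the minimum at the reactant end of the path; unless something else is named they are given in electronic energy, in the gas phase, at M06-2X/def2-TZVP//B3LYP-D3(BJ)/def2-SVP. The calculation gives a 51.8 kcal/mol barrier in electronic energy above the minimum at the reactant end of the path at M06-2X/def2-TZVP//B3LYP-D3(BJ)/def2-SVP in the gas phase. For the two ends of the path it gives a reaction energy of 16.1 kcal/mol in electronic energy between the minima at the two ends of the path at M06-2X/def2-TZVP//B3LYP-D3(BJ)/def2-SVP in the gas phase.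

That leaves the guesses, one at a time. On the height of the climb, the blind forecast of 57.0 kcal/mol for the barrier in electronic energy above the minimum at the reactant end of the path at M06-2X/def2-TZVP//B3LYP-D3(BJ)/def2-SVP in the gas phase came out 5.2 kcal/mol too high. On the forming bond, the blind forecast of 1.88 Å for C5-N7 at the transition state came out 0.16 Å too short. On the breaking bond, the forecast of 1.90 Å for C5-C9 came out 0.05 Å too short, which counts as a hit. On where the saddle point lies along the path, the blind forecast that the transition state would be late does not hold: the transition state is central.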